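`C[c:4]1[n:3][n:9][cH:2][n:1][n:11]1.COC(=O)[CH:6]=[CH2:7]>>COC(=O)[C@@H:6]1[C@:4]2(C)[N:3]=[N:9][C@@H:2]([N:1]=[N:11]2)[CH2:7]1`

`C[c:4]1[n:3][n:9][cH:2][n:1][n:11]1.C[CH:6]=[CH2:7]>>C[C@:4]12[N:3]=[N:9][C@H:2]([N:1]=[N:11]1)[CH2:7][C@@H:6]2C`

The pair shown is made of two reactions of a single class: each time, from left to right as drawn, a Diels-Alder reaction of an azine with an alkene or allene.

Single change between the two structures: the group on C6 of the alkene, a methoxycarbonyl group in the methoxycarbonyl member and a methyl group in the methyl member. Left-hand side, both members: two separate molecules. One is the azine, a six-membered ring of four nitrogens and two carbons. Its C4 carries a methyl group and its C2 a hydrogen. The other is the alkene, with its double bond C6-C7 and C7 as the methylene end. Right-hand side, both members: one bicyclic molecule. The bonds it has that the left-hand side lacks are the new single bonds C4-C6 and C2-C7. C6-C7 drops to a single bond. So do the ring bonds C4-N3, C4-N11, N1-C2 and N9-C2. N3-N9 and N11-N1 each rise to a double bond. No pair of bonded atoms comes apart. The changed group stands directly on C6, an atom whose bonds change. On the left, C6 is an alkene carbon bonded to C7. On the right, C6 is a ring carbon bonded to both C4 and C7, so the group stands next to those two atoms.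

Either member's reaction energy is a difference between the separate, relaxed molecules of the two sides: right-hand side less left-hand side; the level B3LYP-D3(BJ)/def2-SVP and the gas phase are common to the four reaction energies; a difference of 1.0 kcal/mol or less is too close to call; above that, the lower reaction energy is the more negative or less positive one; the structures of reactants and products were optimised once, at B3LYP-D3(BJ)/def2-SVP, and their harmonic frequencies come from that level too; in the free energies the temperature is 298.15 K and each molecule is an ideal gas at 1 atm; both reactions join two molecules into one; the entropy lost with the free motion of two molecules enters only the free energy, with a plus sign.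

The reaction energies in electronic energy are -21.0 kcal/mol (the methoxycarbonyl member) and -22.6 kcal/mol (the methyl member); the methyl member's reaction energy is the lower of the two, by 1.6 kcal/mol.

In free energy the methoxycarbonyl member shows a reaction energy of -1.1 kcal/mol, the methyl member one of -3.0 kcal/mol; the two differ by 1.9 kcal/mol, with the methyl member the lower.

On paper, the methyl member's reaction forwards and the methoxycarbonyl member's backwards add up to an exchange, whose energy is the methyl member's reaction energy less the methoxycarbonyl member's.

From electronic energy to free energy, +19.9 kcal/mol is the shift of the methoxycarbonyl member's reaction energy and +19.6 kcal/mol that of the methyl member's; the difference reads -1.6 kcal/mol in electronic energy and -1.9 kcal/mol in free energy and so changes by 0.3 kcal/mol.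

For this class the count runs over 319 pairs, which draw on 277 reactions: this change of the kind of energy shifts a reaction energy by 18.9 kcal/mol and the difference within a pair by 0.6 kcal/mol, median sizes; in eight pairs out of ten the difference changes by at most 1.1 kcal/mol; a lower member can be named in electronic energy in 233 pairs: in free energy the same member is lower in 213, the other in none, and the call is too close in 20; this pair is one of the pairs counted for the class.

In the case of one more pair from this class, take the difference as it stands in electronic energy and use that value in free energy: eight pairs out of ten stay within 1.1 kcal/mol; in 213 of the 233 ranked pairs the lower member stays the same; single reaction energies are shifted at least twice as much, 18.9 kcal/mol against 0.6 kcal/mol in the median; what is measured is the change of the kind of energy, not the error of the harmonic treatment.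

This pair's own difference changes by 0.3 kcal/mol between the two settings, within the rule's 1.1 kcal/mol; and the methyl member keeps the lower reaction energy from electronic energy to free energy.

How often such an estimate holds was counted on some computed cases of the class; for further cases it may hold less often.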